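`C[Si](C)(C)[C:3](=[CH2:6])[N-:9][N+:8]#[C:4]C`

The bond to be made is C4-C6, and no bond has to be broken outright: `C[Si](C)(C)[C:3](=[CH2:6])[N-:9][N+:8]#[C:4]C>>C[Si](C)(C)[C:3]1=[N:9][N:8]=[C:4](C)[CH2:6]1`. As drawn, from left to right, this step is a 1,5-electrocyclisation of an N-vinyl nitrile imine. The reactant `[CH2:6]=[C:3]([N-:9][N+:8]#[C:4]C)[Si](C)(C)C` is an open chain. C3 has a double bond to the methylene carbon C6 and a single bond to N9, which bears a formal negative charge. N9 is bonded to N8, which bears a formal positive charge, and N8 is joined by a triple bond to C4. The product `C[C:4]1=[N:8][N:9]=[C:3]([Si](C)(C)C)[CH2:6]1` is a five-membered ring of C3, N9, N8, C4 and C6, with the two nitrogens adjacent and C6 between C3 and C4; it carries no formal charge. On the product side, C3-C6 drops to a single bond and N9-C3 rises to a double bond, while C4-N8, a triple bond in the reactant, is drawn as a double bond. At the reacting atoms, C4 carries a methyl group and C6 two hydrogens, and the trimethylsilyl group stands on C3. Each reaction energy is taken between the reactant and the product, each at its lowest located minimum; electronic energies in the gas phase are used throughout; both levels are run on one set of geometries, from B3LYP-D3(BJ)/def2-SVP. This step's reaction energy is -45.4 kcal/mol at M06-2X/def2-TZVP and -51.1 kcal/mol at ωB97M-V/def2-TZVP: the reaction energy shifts by -5.7 kcal/mol. For this class (133 counted steps), the median shift is -5.8 kcal/mol and eight of ten fall between -6.5 kcal/mol and -5.1 kcal/mol; this step, one of those counted, lies inside that span. For a further step of this class, take 5.8 kcal/mol off its reaction energy at M06-2X/def2-TZVP to estimate the one at ωB97M-V/def2-TZVP, with a margin of 0.7 kcal/mol, that span's farthest reach from its median; such a margin covers the move from one level to the other and says nothing of the error left at the second. On this step: -45.4 kcal/mol less 5.8 kcal/mol gives -51.2 kcal/mol; the calculation at ωB97M-V/def2-TZVP has -51.1 kcal/mol, 0.1 kcal/mol away, inside the margin.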